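What could the forecaster see, and what stayed out of view? In view were the structures, the bonds that change, the level and the medium; no number of the calculation was among them. The reaction as drawn is `Cl[C:7]([CH:6]=[C:2]=[O:9])=[O:5].C1CC([CH:4]=[O:1])C1>>Cl[C:7]1=[CH:6][C:2](=[O:9])[O:1][C@H:4](C2CCC2)[O:5]1`. The step drawn here, read from left to right, is a [4+2] cycloaddition of an alpha-oxoketene with a carbonyl compound to a 1,3-dioxin-4-one. Partner A is `[O:9]=[C:2]=[CH:6][C:7](=[O:5])Cl`, which bears C2, O5, C6, C7 and O9, and partner B is `[O:1]=[CH:4]C1CCC1`, which bears O1 and C4. Read off the drawing, O5-C4 and C2-O1 are the two bonds that form. The product has a new six-membered ring. The drawing leaves open how high the barrier is, how long those two bonds are at the saddle point, and how far each has come there.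

The forecaster reasoned that C2 would be the most electrophilic site and that the aldehyde oxygen O1 would be a good neutral nucleophile. It expected C2-O1 to be well advanced at the saddle point. The forecaster judged the acyl oxygen O5 a weak nucleophile and expected O5-C4 to stay long at the saddle point. It thought that C4 would turn strongly electrophilic only once O1 had begun to donate into C2. The forecaster reasoned that the chlorine on C7 would make the ketene a better acceptor and lower the barrier. It assumed a concerted step with little net charge separation, and it inferred a figure for the barrier from that. The forecaster pictured one bond partly formed and the other barely begun at the saddle point. It concluded that the geometry would still resemble the separated partners more than the ring, and that the transition state would be early.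

What has to be known first is the geometry of the saddle point. The optimised structure has C2-O1 at 1.82 Å at the transition state. The forecast of 1.82 Å for C2-O1 was exactly right, which counts as a hit. The second new bond needs the same scrutiny, and there the calculation has O5-C4 at 2.21 Å. The forecast of 2.45 Å for O5-C4 was 0.24 Å too long. The path ends with C2-O1 at 1.38 Å at the product end of the path and O5-C4 at 1.45 Å.

Distances alone leave a question open: how much bonding is present at the saddle point? Charges are IAO charges and bond orders are Wiberg bond orders in the IAO basis, at B3LYP-D3(BJ)/def2-SVP. The bond order of C2-O1 at the transition state, 0.40, is larger than that of O5-C4, 0.15. The bonds already present need a look too, and the saddle point shows a bond order of 1.62 for C4-O1 at the transition state, a bond order of 1.26 for C7-C6 and a bond order of 1.37 for C6-C2. How far has each new bond come on its way to the product? C2-O1 has made 40% of its change in bond order, and O5-C4 has made 17% of its change in bond order. At the transition state, C2-O1 is further along than O5-C4, with a synchronicity of 0.59 at the transition state. On average the two forming bonds stand at 29% of their change in bond order at the transition state. As for where the saddle point stands on the path, the blind forecast that the transition state would be early holds: the transition state is early.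

Energies are the remaining unknown, and their terms have to be fixed before any figure means anything. Unless something else is named, an energy here is a free energy (low modes after Grimme, 1 M) at ωB97M-V/def2-TZVP on geometries from B3LYP-D3(BJ)/def2-SVP in the gas phase, and a barrier is counted from the complex of the two partners. What does it cost to bring each partner into the shape of the saddle point? The electronic distortion energy of partner A at B3LYP-D3(BJ)/def2-SVP in the gas phase, 19.6 kcal/mol, is larger than that of partner B, 3.1 kcal/mol. Against that stands an electronic interaction energy of -23.9 kcal/mol between the two distorted partners at the transition state at B3LYP-D3(BJ)/def2-SVP in the gas phase. Does the step pay on balance? The two ends of the path differ by a reaction energy in free energy (low modes after Grimme, 1 M) between the minima at the two ends of the path at ωB97M-V/def2-TZVP//B3LYP-D3(BJ)/def2-SVP in the gas phase that comes to -9.2 kcal/mol. That leaves the height of the pass, and one functional alone would be a thin basis for it. The barrier in free energy (low modes after Grimme, 1 M) above the complex of the two partners in the gas phase, always with the saddle point and the minima on both sides as optimised at B3LYP-D3(BJ)/def2-SVP, comes to 9.3 kcal/mol at B3LYP-D3(BJ)/def2-SVP, 8.5 kcal/mol at B3LYP-D3(BJ)/6-31G(d), 9.0 kcal/mol at PBE0-D3(BJ)/def2-TZVP, 13.5 kcal/mol at ωB97X-D/6-311+G(d,p) and 12.3 kcal/mol at ωB97M-V/def2-TZVP. The blind forecast of 16.0 kcal/mol for the barrier in free energy (low modes after Grimme, 1 M) above the complex of the two partners at ωB97M-V/def2-TZVP//B3LYP-D3(BJ)/def2-SVP in the gas phase was 3.7 kcal/mol too high.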